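The bonds to be broken and remade are read off the drawn reaction, `CC(=O)N(C)[C:5]1=[CH:4][CH2:2][O:7][C:9](=O)[CH2:8]1>>CC(=O)N(C)[C:5]([CH:4]=[CH2:2])=[CH2:8].O=[C:9]=[O:7]`. The step drawn here, read from left to right, is a retro-hetero-Diels-Alder loss of carbon dioxide from a 3,6-dihydro-2-pyranone to a diene. On the left stands one molecule, a six-membered ring of five carbons and one oxygen, running C5, C4, C2, O7, C9, C8 and back to C5. The ring's carbon-carbon double bond is C5-C4. C9 is the carbonyl carbon of a cyclic ester, and O7 is the ester oxygen within the ring. C2 and C8 are both methylene carbons: C2 carries O7, and C8 carries C9. C4 bears one hydrogen. C5 bears the ring's one substituent, an amide nitrogen with a methyl group and an acetyl group on it. On the right stand two molecules, an open-chain diene and carbon dioxide. Two bonds break, C8-C9 and C2-O7, and each of these cuts the ring. No pair of atoms gains a bond where none was drawn on the left. Instead, C8-C5 rises to a double bond, C4-C2 rises to a double bond, and C5-C4 drops to a single bond. O7-C9 rises to a double bond, and C9 with its two oxygens is the carbon dioxide. In the diene, C8 and C2 are the two methylene ends, and the amide nitrogen stands on the inner carbon C5. Throughout this class one molecule becomes two; the geometries, the harmonic frequencies and the energies all come from one level, B3LYP-D3(BJ)/def2-SVP in the gas phase; for both reaction energies the reactant side's energy is taken off the product side's: a difference between the separate, relaxed molecules of the two sides; each species counts as an ideal gas at 1 atm, 298.15 K. The correction of this step is -15.5 kcal/mol: its reaction energy is 1.4 kcal/mol in electronic energy and -14.1 kcal/mol in free energy. -12.7 kcal/mol is the entropy term by itself: splitting one molecule into two trades vibration for translation and rotation; the rest of the correction, -2.8 kcal/mol, is zero-point energy and thermal enthalpy. Taking every class together, over 8,144 computed steps in which one molecule becomes two, none larger than 24 non-hydrogen atoms, the corrections have their median at -15.1 kcal/mol; -17.1 kcal/mol to -13.3 kcal/mol holds four in five; a step of an unknown class can go by this: take 15.1 kcal/mol off its electronic reaction energy, give or take 2.0 kcal/mol. The margin is too narrow for some kinds of splitting, though, which take off about 18 kcal/mol. Counting this class alone, 492 steps give a median correction of -14.5 kcal/mol, four in five between -15.2 kcal/mol and -13.7 kcal/mol; this step's own correction lies under that range. With the class known, take 14.5 kcal/mol off a further step's electronic reaction energy to get the one in free energy, with a margin of 0.8 kcal/mol (how far that range reaches from its median); a margin here is on the correction alone, not on the reaction energy's own accuracy. This step by the coarser rule: -13.7 kcal/mol, against -14.1 kcal/mol from the calculation, a gap of 0.4 kcal/mol, inside that rule's margin of 2.0 kcal/mol. Worked with the class's median, 1.4 kcal/mol less 14.5 kcal/mol comes to -13.1 kcal/mol, 1.0 kcal/mol from the computed -14.1 kcal/mol, outside the class's margin of 0.8 kcal/mol; on this step the rule by the count of molecules is the closer of the two.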